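Here is what we have on the board: `CO[C:6]1=[CH:3][C@H:11]2[O:4][C:8](=O)[C@@H:5]1[C:2](C)=[C:7]2Br>>CO[c:6]1[cH:3][cH:11][c:7](Br)[c:2](C)[cH:5]1.O=[C:8]=[O:4]`. C5 and C11 are the two bridgehead carbons, and three bridges of two atoms join them: C6 and C3, C2 and C7, O4 and C8. C5 carries a hydrogen and has two ring neighbours worth noting, C6 with the methoxy group and C2 with the methyl group. C11 also carries a hydrogen, and its neighbours are C3, which holds a hydrogen, and C7, which holds the bromine. The carbonyl carbon C8 is bonded to C5, and O4 is bonded to C11.

The step drawn here, read from left to right, is a retro-Diels-Alder loss of carbon dioxide from the bicyclic adduct of a 2-pyrone and an alkyne. C5-C8 and C11-O4 are the two bonds that break. The bridge of O4 and C8 leaves as carbon dioxide, and O4-C8 gains double-bond character. The six carbons that stay form the ring of `COc1ccc(Br)c(C)c1`.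

How high is the saddle point on this way? And when one of us says "the barrier", which number is meant: what kind of energy, counted from where? Let us take these in turn.

We need a convention before we name any number: unless something else is named, an energy here is an electronic energy at ωB97M-V/def2-TZVP on geometries from B3LYP-D3(BJ)/def2-SVP in the gas phase, and a barrier is counted from the reactant at its lowest located minimum. In that convention the step has a barrier in electronic energy above the reactant at its lowest located minimum at ωB97M-V/def2-TZVP//B3LYP-D3(BJ)/def2-SVP in the gas phase that comes to 18.3 kcal/mol.

Now we bring in the vibrations, beginning with the zero-point term. That gives a barrier in electronic energy with zero-point energy above the reactant at its lowest located minimum at ωB97M-V/def2-TZVP//B3LYP-D3(BJ)/def2-SVP in the gas phase that comes to 16.5 kcal/mol.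

Next on our list, the step has a barrier in enthalpy above the reactant at its lowest located minimum at ωB97M-V/def2-TZVP//B3LYP-D3(BJ)/def2-SVP in the gas phase that comes to 16.6 kcal/mol. For the correction by itself, going from electronic energy to enthalpy at B3LYP-D3(BJ)/def2-SVP in the gas phase lowers the barrier, counted from the reactant at its lowest located minimum, by 1.7 kcal/mol.

We then write down a barrier in free energy (harmonic, 1 atm) above the reactant at its lowest located minimum at ωB97M-V/def2-TZVP//B3LYP-D3(BJ)/def2-SVP in the gas phase that comes to 16.3 kcal/mol. For this correction by itself, going from electronic energy to free energy (harmonic, 1 atm) at B3LYP-D3(BJ)/def2-SVP in the gas phase lowers the barrier, counted from the reactant at its lowest located minimum, by 2.0 kcal/mol.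

The low modes can be handled in another way. With that treatment the board carries a barrier in free energy (low modes after Grimme, 1 atm) above the reactant at its lowest located minimum at ωB97M-V/def2-TZVP//B3LYP-D3(BJ)/def2-SVP in the gas phase that comes to 16.3 kcal/mol.

One choice remains. For a dissolved species, the standard state of a free energy is the reference concentration at which each species is taken to be present, and the free energy is quoted for that reference. With harmonic modes and this reference, the step has a barrier in free energy (harmonic, 1 M) above the reactant at its lowest located minimum at ωB97M-V/def2-TZVP//B3LYP-D3(BJ)/def2-SVP in the gas phase that comes to 16.3 kcal/mol. Bringing back the low-mode treatment, we arrive at a barrier in free energy (low modes after Grimme, 1 M) above the reactant at its lowest located minimum at ωB97M-V/def2-TZVP//B3LYP-D3(BJ)/def2-SVP in the gas phase that comes to 16.3 kcal/mol.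

Now the zero. Every barrier so far shares the one named at the start. The left side of this step is one molecule, so the question of two partners drops out. One further starting point stands open to us: the minimum at the reactant end of the path. Counted from there, the step has a barrier in electronic energy above the minimum at the reactant end of the path at ωB97M-V/def2-TZVP//B3LYP-D3(BJ)/def2-SVP in the gas phase that comes to 18.3 kcal/mol.

Where does the step lead? The path shows a reaction energy in electronic energy between the minima at the two ends of the path at ωB97M-V/def2-TZVP//B3LYP-D3(BJ)/def2-SVP in the gas phase that comes to -43.8 kcal/mol. It also shows a reaction energy in electronic energy between the minima at the two ends of the path at B3LYP-D3(BJ)/def2-SVP in the gas phase that comes to -48.7 kcal/mol.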